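The diene `[CH2:3]=[CH:2]/[CH:8]=[CH:7]/F` carries a fluorine on its terminal carbon C7, while its other terminus, C3, is an unsubstituted methylene end. The alkene partner `[CH2:4]=[CH:5]C(=O)NC` bears an N-methyl amide group on C5, and C4 is its free methylene end. In the labelled reaction `F/[CH:7]=[CH:8]/[CH:2]=[CH2:3].CNC(=O)[CH:5]=[CH2:4]>>CNC(=O)[C@H:5]1[CH2:3][CH:2]=[CH:8][C@H:7](F)[CH2:4]1` two bonds form, C3-C5 and C7-C4. C2-C8 rises to a double bond, whereas C3-C2, C8-C7 and C5-C4 each drop to a single bond. The product is a cyclohexene with the fluorine and the amide group on ring carbons separated by C4. At the saddle point the reacting atoms form a ring of six atoms, in the exo arrangement, with the amide carbonyl group s-cis to the reacting C5-C4 double bond.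

The forecaster reasoned that the trade of two pi bonds for two sigma bonds should release much energy. It thought that the amide group would help the alkene only weakly, since its nitrogen was expected to feed electron density back into the carbonyl. The forecaster argued that the fluorine would add little polarisation, and it reasoned that this pairing of termini should cost something extra. The exo arrangement was expected to add a further small penalty to the barrier.

A barrier needs a convention: barriers are counted from the separated molecules; unless something else is named they are given in electronic energy, in the gas phase, at ωB97M-V/def2-TZVP//B3LYP-D3(BJ)/def2-SVP. Under that convention the calculation finds a barrier of 16.9 kcal/mol in electronic energy above the separated molecules at ωB97M-V/def2-TZVP//B3LYP-D3(BJ)/def2-SVP in the gas phase. The blind forecast of 22.5 kcal/mol for the barrier in electronic energy above the separated molecules at ωB97M-V/def2-TZVP//B3LYP-D3(BJ)/def2-SVP in the gas phase lies 5.6 kcal/mol over the calculated value. Turning to the energy of the step as a whole, the blind forecast of -36.0 kcal/mol for the reaction energy in electronic energy between the separate, relaxed molecules of the two sides at ωB97M-V/def2-TZVP//B3LYP-D3(BJ)/def2-SVP in the gas phase lies 13.6 kcal/mol over the calculated value.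

The same saddle point can be referred to another starting point. With the two partners already associated, the climb comes out as a barrier of 19.9 kcal/mol in electronic energy above the complex of the two partners at ωB97M-V/def2-TZVP//B3LYP-D3(BJ)/def2-SVP in the gas phase. On the geometry's own footing, counted from the complex of the two partners the barrier in electronic energy at B3LYP-D3(BJ)/def2-SVP in the gas phase is 4.8 kcal/mol higher than counted from the separated molecules. One caution: in a basis of this size each partner borrows the other's basis functions once the two are close, which lowers the complex and the transition state by a few kcal/mol against the separated molecules (basis-set superposition).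

Next comes the choice of method on fixed geometries: the barrier in electronic energy above the separated molecules in the gas phase, always with the saddle point and the minima on both sides as optimised at B3LYP-D3(BJ)/def2-SVP, comes to 10.5 kcal/mol at B3LYP-D3(BJ)/def2-SVP, 14.3 kcal/mol at M06-2X/6-311+G(d,p), 15.7 kcal/mol at M06-2X/def2-TZVP and 16.9 kcal/mol at ωB97M-V/def2-TZVP. The medium is the remaining variable. For the polar continuum, going from the gas phase to the SMD (solvation model based on density) continuum model of acetonitrile at B3LYP-D3(BJ)/def2-SVP, in electronic energy, raises the barrier, counted from the separated molecules, by 1.3 kcal/mol. For the other medium, going from the gas phase to the SMD (solvation model based on density) continuum model of toluene at B3LYP-D3(BJ)/def2-SVP, in electronic energy, moves the barrier, counted from the separated molecules, by 0.7 kcal/mol, which counts as about the same.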